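The question is this: for the step `O=[C:6]1[O:10][C@H:7]2[CH:4]=[CH:1][C@:2]1(Cl)[CH:9]=[C:11]2c1ccc(C(F)(F)F)cc1>>O=[C:6]=[O:10].FC(F)(F)c1ccc(-[c:11]2[cH:7][cH:4][cH:1][c:2](Cl)[cH:9]2)cc1`, how high is the barrier, how long are the two breaking bonds at the transition state, and where on the path does that transition state stand?

The forecaster could see the structures, the bonds that change, the level and the medium; it could see no calculated number. The drawing itself offers a good deal. C1, C2, C9, C11, C7 and C4 form a six-membered carbocycle, and C6 and O10 bridge it between C2 and C7. C2 carries the chlorine and is bonded to C1, C9 and C6. C7 carries a hydrogen and is bonded to C4, C11 and O10. C6 is the carbonyl carbon of the lactone. C11 carries the ring with the trifluoromethyl group, and the ring double bonds are drawn as C1-C4 and C9-C11. On the right of the arrow stand carbon dioxide and a benzene ring that keeps the chlorine and the aryl group. The bonds marked as breaking are C2-C6 and C7-O10.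

The step drawn here, read from left to right, is a retro-Diels-Alder loss of carbon dioxide from the bicyclic adduct of a 2-pyrone and an alkyne.

The forecaster reasoned that carbon dioxide and the new benzene ring would give the step a large driving force. It expected the two breaking bonds to stretch unequally. The forecaster reasoned that electron deficiency at C2 would spread over the neighbouring double bonds and the chlorine lone pairs. It also reasoned that the two oxygens on C6 would help that cleavage. The forecaster judged C7-O10 to be the stronger and more polar bond, and it expected less stretch there. From this the forecaster inferred a separate length for each bond. For the height of the barrier, the forecaster thought that forming the benzene ring would ease the climb. It argued that the need to break two bonds would work the other way, and that the aryl group on C11 would add little. From that balance the forecaster inferred one figure for the barrier. The forecaster thought that the required stretching would outweigh the driving force, and it concluded that the transition state would be central.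

The lengths come next, beginning with the carbon-carbon bond of the bridge. The optimised reactant has C2-C6 measuring 1.57 Å at the reactant end of the path, and the saddle point has C2-C6 measuring 1.84 Å at the transition state. The forecast of 2.20 Å for C2-C6 came out 0.36 Å too long.

The carbon-oxygen bond of the bridge is the second length to look at. The calculation has C7-O10 measuring 1.46 Å at the reactant end of the path, and then C7-O10 measuring 1.86 Å at the transition state. The forecast of 1.90 Å for C7-O10 came out 0.04 Å too long, which counts as a hit. But the guess that C7-O10 would stretch less than C2-C6 does not hold: C7-O10 stretches more.

The look of the transition state needs bond orders, and the charges are IAO charges and the bond orders are of Wiberg's kind, in the IAO basis, at B3LYP-D3(BJ)/def2-SVP. At the saddle point the two breaking bonds show a bond order of 0.56 for C2-C6 at the transition state and a bond order of 0.49 for C7-O10. The ring bonds drawn double show a bond order of 1.71 for C1-C4 and a bond order of 1.63 for C9-C11. Around C2 the ring has a bond order of 1.10 for C2-C1 and a bond order of 1.11 for C2-C9. Around C7 it has a bond order of 1.16 for C4-C7 and a bond order of 1.12 for C7-C11. The departing unit has a bond order of 1.40 for O10-C6. As for progress, C2-C6 has covered 36% of the way to its product bond order, and C7-O10 has covered 46% of the way to its product bond order. On average the two breaking bonds stand at 41% of their change in bond order. The blind forecast that the transition state would be central holds: this is a central transition state.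

How many stages does the path have? The path runs in one stage.

The energies remain. Unless something else is named, an energy here is an electronic energy at ωB97M-V/def2-TZVP on geometries from B3LYP-D3(BJ)/def2-SVP in the gas phase, and a barrier is counted from the minimum at the reactant end of the path. The step as a whole comes with a -51.3 kcal/mol reaction energy in electronic energy between the minima at the two ends of the path at ωB97M-V/def2-TZVP//B3LYP-D3(BJ)/def2-SVP in the gas phase. A continuum medium enters next, once for each of two solvents. Going from the gas phase to the SMD (solvation model based on density) continuum model of acetonitrile at B3LYP-D3(BJ)/def2-SVP, in electronic energy, moves the barrier, counted from the reactant at its lowest located minimum, by 0.1 kcal/mol, which counts as about the same. Going from the gas phase to the SMD (solvation model based on density) continuum model of toluene at B3LYP-D3(BJ)/def2-SVP, in electronic energy, moves the barrier, counted from the reactant at its lowest located minimum, by 0.0 kcal/mol, which counts as about the same.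

Now the barrier itself. On the geometries optimised at B3LYP-D3(BJ)/def2-SVP, the saddle point's and those of the minima on both sides, the barrier in electronic energy above the minimum at the reactant end of the path in the gas phase comes to 14.5 kcal/mol at B3LYP-D3(BJ)/def2-SVP, 20.1 kcal/mol at M06-2X/6-31G(d), 17.8 kcal/mol at PBE0-D3(BJ)/def2-SVP, 19.5 kcal/mol at ωB97X-D/def2-SVP and 19.1 kcal/mol at ωB97M-V/def2-TZVP. The blind forecast of 26.0 kcal/mol for the barrier in electronic energy above the minimum at the reactant end of the path at ωB97M-V/def2-TZVP//B3LYP-D3(BJ)/def2-SVP in the gas phase came out 6.9 kcal/mol too high.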